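`O=[C:1]1[CH2:3][C@@:2](c2ccccc2)(c2ccc(Br)cc2)[O:6]1`

The bonds in question are C3-C1 and C2-O6 of the reaction `O=[C:1]1[CH2:3][C@@:2](c2ccccc2)(c2ccc(Br)cc2)[O:6]1>>O=[C:1]=[O:6].Brc1ccc([C:2](c2ccccc2)=[CH2:3])cc1`. As drawn, from left to right, this step is a loss of carbon dioxide from a beta-lactone ([2+2] cycloreversion to an alkene). The reactant is a ring of four atoms, joined in the sequence C1, C3, C2, O6, with O6 bonded in turn to C1. C1 is the carbonyl carbon of this cyclic ester: it carries an exocyclic oxygen through a double bond, and its ring neighbours are O6 and the methylene carbon C3. C2 is the stereocentre of the molecule; besides C3 and O6 it bears a phenyl group and a para-bromophenyl group. C3 carries two hydrogens. No atom on either side of the arrow carries a formal charge. In the step, C3-C1 breaks and C2-O6 breaks. One molecule on the left gives two on the right. O6-C1 rises to a double bond, and C1, O6 and the exocyclic oxygen make up the carbon dioxide, with C1 double-bonded to each oxygen. C3-C2 rises to a double bond in the other product, an alkene in which C3 is a methylene end and C2 holds the phenyl and para-bromophenyl groups. C2 in this alkene has three neighbours and is no stereocentre. The level is B3LYP-D3(BJ)/def2-SVP throughout, and the kind of energy is electronic; the geometries are those optimised in the gas phase, and a solvent model enters by single-point energies on them; every barrier is taken from the reactant at its lowest located minimum. For this step the calculation gives a barrier of 27.2 kcal/mol in the gas phase and of 20.4 kcal/mol in a conductor-like polarizable continuum model of acetonitrile, and the shift is -6.8 kcal/mol. Looking at all 172 counted steps of this class, the shifts centre on a median of -4.1 kcal/mol, with eight of ten inside -6.8 kcal/mol to -0.6 kcal/mol; this step is one of the counted; it lies at the lower edge of that span. For a further step that belongs to this class, the class's rule gives that step's barrier in the conductor-like model of acetonitrile as the one in the gas phase less 4.1 kcal/mol, the margin being 3.5 kcal/mol (so far does the span reach from its median); such a margin leaves the continuum model's own error aside; more than half of the median shift is margin here (3.5 kcal/mol of 4.1 kcal/mol): the direction carries to a further step, the size much less so. Worked through for this step, 27.2 kcal/mol less 4.1 kcal/mol equals 23.1 kcal/mol, while the conductor-like model of acetonitrile gives 20.4 kcal/mol, and that leaves 2.7 kcal/mol, inside the margin; the barrier in the gas phase, left as it is, lies 6.8 kcal/mol from the value computed in the conductor-like model of acetonitrile. B3LYP-D3(BJ)/def2-SVP puts this step's gas-phase barrier too low: on the same geometries ωB97M-V/def2-TZVP gives 34.8 kcal/mol.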